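Study notes on this step, structures first. On one side is `[CH2:6]=[N+:8]([CH2-:9])C`: N8 carries a methyl group and the formal positive charge, C6 is a methylene end joined to N8 by a double bond, and C9 is a methylene end joined to N8 by a single bond and holding the formal negative charge. N8 sits between the two carbon ends, and both ends bear hydrogens alone. On the other side is `[CH:7]#[C:5]Cc1ccc(F)cc1`: C7 is the terminal alkyne carbon with its one hydrogen, and C5 is the inner alkyne carbon, which carries a methylene linked to a phenyl ring with a fluorine opposite that link. The phenyl ring stands one carbon away from C5. The full step with labels: `C[N+:8](=[CH2:6])[CH2-:9].Fc1ccc(C[C:5]#[CH:7])cc1>>C[N:8]1[CH2:6][CH:7]=[C:5](Cc2ccc(F)cc2)[CH2:9]1`.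

Reading across the arrow, two bonds form: C6-C7 and C9-C5. C6-N8 drops to a single bond. C7-C5 is drawn triple on the left and double on the right. The methyl group stays on N8, and the side chain with the phenyl ring stays on C5. The product `C[N:8]1[CH2:6][CH:7]=[C:5](Cc2ccc(F)cc2)[CH2:9]1` has a five-membered ring made of N8, C6, C7, C5 and C9. The step drawn here, read from left to right, is a 1,3-dipolar cycloaddition of an azomethine ylide to an alkyne.

Now for numbers, with the conventions noted once. The setting, unless another is named: electronic energy, B3LYP-D3(BJ)/def2-SVP, the gas phase, with a barrier measured from the complex of the two partners. By bond order is meant the Wiberg bond order in the IAO basis, by charge the IAO charge.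

The atoms to look at are C6 and C7, and C9 and C5, the two pairs that end up bonded. In the calculation, 2% of the way along the stretch of the path in which the bonds change, the electronic energy at B3LYP-D3(BJ)/def2-SVP in the gas phase lies 1.7 kcal/mol above the complex of the two partners; C6-C7 measures 2.81 Å (bond order 0.08), C9-C5 measures 2.80 Å (0.07).

Where on this stretch does the transition state lie? The transition state comes at 24% of the stretch of the path in which the bonds change.

How high does it stand? The calculation gives a 3.3 kcal/mol barrier in electronic energy above the complex of the two partners at B3LYP-D3(BJ)/def2-SVP in the gas phase. Next to that number sits a 4.5 kcal/mol barrier in electronic energy above the complex of the two partners at ωB97M-V/def2-TZVP//B3LYP-D3(BJ)/def2-SVP in the gas phase.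

How far have the two forming bonds come at that saddle point? Early or late is judged here by the bond orders: on average the two forming bonds have come 18% of their way at the transition state (early under 40%, late over 60%), which makes it early; the place on the way, in per cent of the stretch, is a second measure. The path has a single stage.

The labels to read next are again C6-C7 and C9-C5. On the computed path, 75% of the way along the stretch of the path in which the bonds change, the electronic energy at B3LYP-D3(BJ)/def2-SVP in the gas phase lies 36.1 kcal/mol below the complex of the two partners; C6-C7 measures 1.93 Å (bond order 0.81), C9-C5 measures 1.85 Å (0.82). The path goes on beyond the point at 75% of that stretch: the energy there is still 43.6 kcal/mol above the minimum at the product end of the path. The step comes out with a reaction energy that comes to -79.7 kcal/mol in electronic energy between the minima at the two ends of the path at B3LYP-D3(BJ)/def2-SVP in the gas phase.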